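I start with what is drawn: `CO[C:1]([O:2][C@@H:3](CC(C)C)[CH:9]=[CH2:6])=[CH2:8]`. C1 carries a methoxy group, the terminal methylene C8 and the oxygen O2. O2 is tied to C3. C3 bears an isobutyl group and the vinyl unit made of C9 and C6. The product is `CO[C:1](=[O:2])[CH2:8][CH2:6]/[CH:9]=[CH:3]/CC(C)C`, a methyl ester with an internal alkene.

I trace the bonds. C8-C6 forms. O2-C3 breaks. C1-O2 rises to a double bond. C3-C9 rises to a double bond. C8-C1 drops to a single bond. C9-C6 drops to a single bond. The reacting atoms form a ring of six atoms at the transition state, and its shape is a boat.

How high should the climb be? The forecaster reasoned that the methoxy group on C1 feeds the forming carbonyl and eases the loss of the carbon-oxygen bond. It reasoned that a chair would therefore be cheap to reach. The forecaster thought the boat would cost extra, with the isobutyl group pushed into eclipsing contacts and the two fragments eclipsed against each other. For the reaction energy the forecaster expected a strong drive. It reasoned that an ester carbonyl would replace a carbon-carbon double bond, and that the new internal alkene would be better substituted than the terminal one.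

Now I need a convention: the level is ωB97M-V/def2-TZVP//B3LYP-D3(BJ)/def2-SVP in the gas phase and the energies are given in electronic energy, unless something else is named; a barrier is counted from the reactant at its lowest located minimum. For this saddle point I get a barrier of 26.2 kcal/mol in electronic energy above the reactant at its lowest located minimum at ωB97M-V/def2-TZVP//B3LYP-D3(BJ)/def2-SVP in the gas phase. On the height of the climb, the blind forecast of 30.0 kcal/mol for the barrier in electronic energy above the reactant at its lowest located minimum at ωB97M-V/def2-TZVP//B3LYP-D3(BJ)/def2-SVP in the gas phase lies 3.8 kcal/mol over the calculated value. The two sides of the step are separated by a -35.7 kcal/mol reaction energy in electronic energy between the separate, relaxed molecules of the two sides at ωB97M-V/def2-TZVP//B3LYP-D3(BJ)/def2-SVP in the gas phase. The blind forecast of -26.0 kcal/mol for the reaction energy in electronic energy between the separate, relaxed molecules of the two sides at ωB97M-V/def2-TZVP//B3LYP-D3(BJ)/def2-SVP in the gas phase lies 9.7 kcal/mol over the calculated value.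

I move through the kinds of energy. With the vibrations at rest included, going from electronic energy to electronic energy with zero-point energy at B3LYP-D3(BJ)/def2-SVP in the gas phase lowers the barrier, counted from the reactant at its lowest located minimum, by 1.6 kcal/mol. The enthalpy of activation is the enthalpy of the transition state minus that of the reactant, thermal terms included. The calculation gives a barrier of 24.4 kcal/mol in enthalpy above the reactant at its lowest located minimum at ωB97M-V/def2-TZVP//B3LYP-D3(BJ)/def2-SVP in the gas phase. Next comes a barrier of 25.1 kcal/mol in free energy (harmonic, 1 atm) above the reactant at its lowest located minimum at ωB97M-V/def2-TZVP//B3LYP-D3(BJ)/def2-SVP in the gas phase. With the soft vibrations treated differently I find a barrier of 24.8 kcal/mol in free energy (low modes after Grimme, 1 atm) above the reactant at its lowest located minimum at ωB97M-V/def2-TZVP//B3LYP-D3(BJ)/def2-SVP in the gas phase. Changing the standard state leaves me with a barrier of 24.8 kcal/mol in free energy (low modes after Grimme, 1 M) above the reactant at its lowest located minimum at ωB97M-V/def2-TZVP//B3LYP-D3(BJ)/def2-SVP in the gas phase.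

One question remains: from where do I count? The path itself ends at a minimum of its own, and from there the same saddle point stands as a barrier of 22.7 kcal/mol in electronic energy above the minimum at the reactant end of the path at ωB97M-V/def2-TZVP//B3LYP-D3(BJ)/def2-SVP in the gas phase.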